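I look at the bonds, and I read them off `C/[CH:6]=[N+:5](/C)[O-:2].FC(F)(F)[C:8]1=[CH:7]CCC1>>C[C@H:6]1[N:5](C)[O:2][C@:8]2(C(F)(F)F)CCC[C@H:7]12`. C6-C7 forms. O2-C8 forms. C6-N5 drops to a single bond. C7-C8 drops to a single bond. C6 is joined to N5, and N5 is joined to O2. C7 and C8 are the two ring carbons of the double bond, and C8 carries the trifluoromethyl group. As drawn, from left to right, this step is a 1,3-dipolar cycloaddition of a nitrone to an alkene. The ring that holds the reacting double bond sits under the dipole's middle atom, and the group on that ring's reacting carbon points away from that atom. At the saddle point the reacting atoms form a ring of five atoms.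

Now the geometries. The saddle point and the minima on both sides were optimised at B3LYP-D3(BJ)/def2-SVP. Every other level I use is a single point on those geometries. That leaves me two questions. How high is the barrier at each level? What is the reaction energy at each level?

I fix the convention: what follows is electronic energy at B3LYP-D3(BJ)/def2-SVP in the gas phase, with each barrier counted from the separated molecules, wherever nothing else is named. For the saddle point itself, the calculation gives a 10.2 kcal/mol barrier at B3LYP-D3(BJ)/def2-SVP in the gas phase, in electronic energy, above the separated molecules. I take the single points now, one level after another. The first one brings a 12.2 kcal/mol barrier at M06-2X/6-31G(d)//B3LYP-D3(BJ)/def2-SVP in the gas phase, in electronic energy, above the separated molecules. The next one brings a 16.3 kcal/mol barrier at PBE0-D3(BJ)/def2-TZVP//B3LYP-D3(BJ)/def2-SVP in the gas phase, in electronic energy, above the separated molecules. Then I have a 17.6 kcal/mol barrier at ωB97M-V/def2-TZVP//B3LYP-D3(BJ)/def2-SVP in the gas phase, in electronic energy, above the separated molecules. Two single points remain. One of them yields a 12.5 kcal/mol barrier at ωB97X-D/def2-SVP//B3LYP-D3(BJ)/def2-SVP in the gas phase, in electronic energy, above the separated molecules. The other yields a 17.2 kcal/mol barrier at ωB97X-D/6-311+G(d,p)//B3LYP-D3(BJ)/def2-SVP in the gas phase, in electronic energy, above the separated molecules.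

Now the two ends of the path. I start again from the level of the geometry, where I find a reaction energy of -33.4 kcal/mol at B3LYP-D3(BJ)/def2-SVP in the gas phase, in electronic energy, between the separate, relaxed molecules of the two sides. Moving to the single points, I write down a reaction energy of -43.7 kcal/mol at M06-2X/6-31G(d)//B3LYP-D3(BJ)/def2-SVP in the gas phase, in electronic energy, between the separate, relaxed molecules of the two sides. Next on my list is a reaction energy of -33.3 kcal/mol at PBE0-D3(BJ)/def2-TZVP//B3LYP-D3(BJ)/def2-SVP in the gas phase, in electronic energy, between the separate, relaxed molecules of the two sides. After that I note a reaction energy of -37.2 kcal/mol at ωB97M-V/def2-TZVP//B3LYP-D3(BJ)/def2-SVP in the gas phase, in electronic energy, between the separate, relaxed molecules of the two sides. The remaining pair starts with a reaction energy of -40.2 kcal/mol at ωB97X-D/def2-SVP//B3LYP-D3(BJ)/def2-SVP in the gas phase, in electronic energy, between the separate, relaxed molecules of the two sides. It closes with a reaction energy of -34.6 kcal/mol at ωB97X-D/6-311+G(d,p)//B3LYP-D3(BJ)/def2-SVP in the gas phase, in electronic energy, between the separate, relaxed molecules of the two sides.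

Back to the barrier, and to the shifts, in the order I used above. I begin with the first single point: set against B3LYP-D3(BJ)/def2-SVP, M06-2X/6-31G(d)//B3LYP-D3(BJ)/def2-SVP raises the barrier, counted from the separated molecules, by 2.0 kcal/mol; both barriers are in electronic energy in the gas phase. For the second, set against B3LYP-D3(BJ)/def2-SVP, PBE0-D3(BJ)/def2-TZVP//B3LYP-D3(BJ)/def2-SVP raises the barrier, counted from the separated molecules, by 6.1 kcal/mol; both barriers are in electronic energy in the gas phase. For the third, set against B3LYP-D3(BJ)/def2-SVP, ωB97M-V/def2-TZVP//B3LYP-D3(BJ)/def2-SVP raises the barrier, counted from the separated molecules, by 7.4 kcal/mol; both barriers are in electronic energy in the gas phase. For the fourth, set against B3LYP-D3(BJ)/def2-SVP, ωB97X-D/def2-SVP//B3LYP-D3(BJ)/def2-SVP raises the barrier, counted from the separated molecules, by 2.3 kcal/mol; both barriers are in electronic energy in the gas phase. I finish with the fifth: set against B3LYP-D3(BJ)/def2-SVP, ωB97X-D/6-311+G(d,p)//B3LYP-D3(BJ)/def2-SVP raises the barrier, counted from the separated molecules, by 7.0 kcal/mol; both barriers are in electronic energy in the gas phase.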